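Groups first, read straight off the drawing: `CC[C:3](C)=[C:1]=O.BrC=[C:8]=[O:7]>>CC[C@@:3]1(C)[C:1](=O)[O:7]/[C:8]1=C\Br`. In the ketene on the left, C3 carries an ethyl group and a methyl group and no hydrogen. C3 is double-bonded to C1, and C1 is the central carbon of that ketene, double-bonded to its own oxygen as well. In the ketene on the right, C8 is the central carbon. It is double-bonded to O7 on one side and, on the other, to an unlabelled carbon that bears a bromine and a hydrogen. The bromine therefore stands one atom away from C8, and C8 itself carries no group beyond those two double bonds. As drawn, from left to right, this step is a [2+2] cycloaddition of two ketenes to a 4-alkylidene beta-lactone (the diketene type).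

Four bonds change. C3-C8 forms, joining the alkyl-bearing end of one ketene to the central carbon of the other. C1-O7 forms, joining the central carbon of the alkyl ketene to the oxygen of the bromo ketene. C3-C1 drops to a single bond. C8-O7 drops to a single bond. The oxygen on C1 and the double bond from C8 to the bromine-bearing carbon stand on neither side of that list.

The product holds one new four-membered ring, made of C3, C1, O7 and C8. C3 now bears the ethyl group, the methyl group, C1 and C8. C1 is a carbonyl carbon bonded to C3 and O7. C8 bears C3, O7 and an exocyclic double bond to the carbon with the bromine.

Electronic energies in the gas phase, barriers from the separated molecules; both levels on geometries from B3LYP-D3(BJ)/def2-SVP. The barrier of this step: 11.0 kcal/mol at M06-2X/def2-TZVP; 10.2 kcal/mol at ωB97M-V/def2-TZVP; the move, -0.8 kcal/mol. The 266 steps of its class computed alike show -0.9 kcal/mol in the median for that change, eight of ten between -1.8 kcal/mol and -0.3 kcal/mol: this step lies inside that span. Add the class's median to a barrier at M06-2X/def2-TZVP: in eight of ten or more of these steps the sum lay within 0.9 kcal/mol of the barrier at ωB97M-V/def2-TZVP; on a next step of the class allow for as much. On this step itself 11.0 kcal/mol with the median added gives 10.1 kcal/mol, 0.1 kcal/mol from the 10.2 kcal/mol at ωB97M-V/def2-TZVP: within that allowance.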